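I start from what the forecaster had. It saw the structures, the bonds that change, the level, the medium and the question. It saw no number from the calculation. So I begin where it began, with the step as drawn: `CN(C)C(=O)[C:2]1=[CH:4][C@H:8](C)[S:5](=O)(=O)[CH2:7]1>>CN(C)C(=O)[C:2](/[CH:4]=[CH:8]\C)=[CH2:7].O=[S:5]=O`.

As drawn, from left to right, this step is a cheletropic loss of sulfur dioxide from a 3-sulfolene to a diene.

I read the left side with care. The reactant is a five-membered ring. Its ring atoms run C2, C4, C8, S5, C7 and back to C2. C2 and C4 share the ring double bond. C2 also bears the dimethylamide group. C8 bears a methyl group, and C7 is a plain methylene. S5 carries two oxygens and sits between C8 and C7.

Now the right side. S5 has left with its two oxygens. C8-S5 and C7-S5 both break. Those are the two bonds to watch. In the drawn product, C8-C4 rises to a double bond and C2-C7 rises to a double bond, while C4-C2 drops to a single bond. The four carbons C7, C2, C4 and C8 now form the diene chain.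

Next I retell the forecast. The forecaster reasoned that two strong bonds stretching at once would cost energy. It expected the amide group on C2 to keep the developing diene conjugated. The forecaster thought that the methyl group on C8 would also give weak electronic help. It expected that help to bring the barrier down.

The same methyl group shaped its guess on the lengths. The forecaster reasoned that the methyl group would make C8 a secondary center. It expected such a center to carry partial positive or radical character as its bond to sulfur lengthened. So C8-S5 should be the more stretched of the two bonds, and C7-S5 should stay shorter.

Then came the look of the transition state. The forecaster pictured both bonds elongated, with the diene not yet planar. It expected the departing sulfur dioxide to be still associated with the carbons. That should put the transition state midway between reactant and product.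

I commit to those items and open the calculation. There is a saddle point, with a single imaginary frequency of 342i cm-1. The path runs in one stage.

How far does the bond to the methyl-bearing carbon stretch? The optimised reactant has C8-S5 measuring 1.86 Å at the reactant end of the path. The saddle point has C8-S5 measuring 2.42 Å at the transition state. The forecast of 2.45 Å for C8-S5 is 0.03 Å longer than the calculated value and counts as a hit.

I take the bond to the methylene carbon next. Its starting value is C7-S5 measuring 1.84 Å at the reactant end of the path. At the saddle point the structure shows C7-S5 measuring 2.31 Å at the transition state. The forecast of 2.25 Å for C7-S5 is 0.06 Å shorter than the calculated value and counts as a hit.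

Lengths are one measure, and I want a second. Bond orders are Wiberg bond orders in the IAO basis and charges are IAO charges, at B3LYP-D3(BJ)/def2-SVP. For the breaking bonds, the saddle point has C8-S5 with a bond order of 0.29 at the transition state and C7-S5 with a bond order of 0.36. The carbon chain at that point has C8-C4 with a bond order of 1.38, C2-C7 with a bond order of 1.34 and C4-C2 with a bond order of 1.46.

Sulfur is the atom losing both its carbons, so I check it too. The calculation has a charge of 1.90 e on S5 at the reactant end of the path and a charge of 1.48 e on S5 at the transition state.

Now the motion itself. Of the stretching of the two breaking bonds in the imaginary mode, C8-S5 makes up 44%. Next I ask how far each bond has come. C8-S5 stands at 64% of its change in bond order at the transition state. C7-S5 stands at 53% of its change in bond order. The two breaking bonds have made 59% of their change in bond order on average. The blind forecast that the transition state would be central holds: the saddle point is central.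

Energy is the last question. What follows is electronic energy at ωB97X-D/def2-SVP on geometries from B3LYP-D3(BJ)/def2-SVP in the gas phase wherever nothing else is named, with each barrier counted from the reactant at its lowest located minimum. The overall step carries a reaction energy of 15.3 kcal/mol in electronic energy between the separate, relaxed molecules of the two sides at ωB97X-D/def2-SVP//B3LYP-D3(BJ)/def2-SVP in the gas phase. The climb to the saddle point comes out as a 32.1 kcal/mol barrier in electronic energy above the reactant at its lowest located minimum at ωB97X-D/def2-SVP//B3LYP-D3(BJ)/def2-SVP in the gas phase. The blind forecast of 31.0 kcal/mol for the barrier in electronic energy above the reactant at its lowest located minimum at ωB97X-D/def2-SVP//B3LYP-D3(BJ)/def2-SVP in the gas phase lies 1.1 kcal/mol under the calculated value and counts as a hit.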